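What has to happen to the bonds in `c1cncc([C:1]2([N+:5](=[O:9])[O-:8])CCC[CH2:7]2)c1>>[O:9]=[N:5][OH:8].c1cncc([C:1]2=[CH:7]CCC2)c1`?

H7-O8 has to form; H7-C7 and C1-N5 have to break. The step drawn here, read from left to right, is a five-centre loss of nitrous acid from a nitroalkane. The molecule on the left, `[O:9]=[N+:5]([O-:8])[C:1]1(c2cccnc2)CCC[CH2:7]1`, is built on a cyclopentane ring. C1 is one of its ring atoms, and beyond its two ring neighbours it carries two groups: the nitro group, bonded through N5, and a pyridine ring, bonded through the carbon meta to the pyridine nitrogen. Within the nitro group, N5 bears a formal positive charge and has a double bond to O9 and a single bond to O8, and O8 bears a formal negative charge. C7 is a ring neighbour of C1, a methylene carbon with H7 as one of its two hydrogens. C7-C1, single on the left, rises to a double bond. On the right stand two molecules. One is nitrous acid, `[O:9]=[N:5][OH:8]`, an open chain with the former H7 on O8 and both oxygens on N5, with no formal charges. The other is `[CH:7]1=[C:1](c2cccnc2)CCC1`, a cyclopentene in which C1 bears the pyridine ring and C7 bears one hydrogen.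

The two levels differ in how the energy is computed, not in the structures: the geometries are those of B3LYP-D3(BJ)/def2-SVP; electronic energies in the gas phase are used throughout; each reaction energy is taken between the separate, relaxed molecules of the two sides. From B3LYP-D3(BJ)/def2-SVP to ωB97M-V/def2-TZVP this step's reaction energy goes from 20.5 kcal/mol to 16.3 kcal/mol: the reaction energy shifts by -4.2 kcal/mol. In this class, with 94 steps counted, the shift has its median at -5.3 kcal/mol; -6.1 kcal/mol to -4.4 kcal/mol holds eight of ten; this step is not among those counted; it lies over that span. For a further step of this class, take 5.3 kcal/mol off its reaction energy at B3LYP-D3(BJ)/def2-SVP to estimate the one at ωB97M-V/def2-TZVP, with a margin of 0.9 kcal/mol (how far that span reaches from its median); such a margin covers the move from one level to the other and says nothing of the error left at the second. Worked on this step, 20.5 kcal/mol less 5.3 kcal/mol makes 15.2 kcal/mol, where ωB97M-V/def2-TZVP gives 16.3 kcal/mol; the two values lie 1.1 kcal/mol apart, outside the margin; the rule aside, 4.2 kcal/mol separates the value at B3LYP-D3(BJ)/def2-SVP from the value at ωB97M-V/def2-TZVP.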